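`C[N+:8]([C-:1](c1ccccc1F)[CH:7]=[CH2:6])=[CH2:9]>>C[N:8]1[C:1](c2ccccc2F)=[CH:7][CH2:6][CH2:9]1`

`C[C-:1]([CH:7]=[CH2:6])[N+:8](C)=[CH2:9]>>C[C:1]1=[CH:7][CH2:6][CH2:9][N:8]1C`

The two reactions drawn here belong to one class: read from left to right, each is a 1,5-electrocyclisation of a C-vinyl azomethine ylide.

The two structures differ in one group: the 2-fluorophenyl member carries a 2-fluorophenyl ring on C1 where the methyl member carries a methyl group. Everything else in the drawings is shared. Each reactant is an open chain of five atoms, running C9, N8, C1, C7, C6. N8 bears a methyl group and a formal positive charge and is double-bonded to the methylene carbon C9. C1 bears a formal negative charge and the varied group. C7 and C6 make up the vinyl group, with C6 as its methylene end. The same bond changes describe both reactions. C9-C6 forms, joining the two ends of the chain, and no bond is drawn as breaking. N8-C9 drops to a single bond, C7-C6 drops to a single bond, and C1-C7 rises to a double bond. The varied group sits on C1, an atom outside the new bond: C1 is linked through C7 to C6 and through N8 to C9, one atom away from each end of that bond. Each product is neutral and holds a five-membered ring of one nitrogen and four carbons, with a methyl group on the nitrogen and the varied group on a carbon of the ring double bond.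

A gap is called only where it is larger than 1.0 kcal/mol; no structure is optimised anew for the other kind of energy: geometries and harmonic frequencies are those of B3LYP-D3(BJ)/def2-SVP; the level B3LYP-D3(BJ)/def2-SVP and the gas phase hold for every barrier here; the two barriers have one kind of zero: the reactant at its lowest located minimum; 298.15 K and 1 atm, ideal gas, are the conditions of the free energies.

For the 2-fluorophenyl member the barrier in electronic energy is 12.0 kcal/mol, for the methyl member it is 12.9 kcal/mol; the gap, 0.9 kcal/mol, is too close to call.

In free energy, the 2-fluorophenyl member has a barrier of 11.7 kcal/mol and the methyl member one of 13.1 kcal/mol; the gap is 1.4 kcal/mol, and the lower barrier is the 2-fluorophenyl member's.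

From electronic energy to free energy the 2-fluorophenyl member's barrier moves by -0.3 kcal/mol and the methyl member's by +0.2 kcal/mol; with its sign, as the methyl member's barrier less the 2-fluorophenyl member's, the gap reads +0.9 kcal/mol and then +1.4 kcal/mol: a move of 0.5 kcal/mol.

Taking the counted pairs of the class together, 123 pairs of 79 reactions, the median size of a barrier's move is 0.3 kcal/mol, that of a gap's move 0.3 kcal/mol; 0.6 kcal/mol or less holds for eight of ten gaps; where the gap is called in electronic energy, in 61 pairs, the order holds in free energy in 58, turns in none and is too close to call in 3; the count holds this pair too.

Should a further pair of this class come up, carry the gap over from electronic energy to free energy unchanged and allow 0.6 kcal/mol, which covers eight cases of ten; against a gap's 0.3 kcal/mol, a barrier's own median move is 0.3 kcal/mol: no more; how true the harmonic treatment is lies outside these numbers.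

Here the gap moves by 0.5 kcal/mol and so lies within the 0.6 kcal/mol that eight of ten keep; and an order that cannot be called in electronic energy is called in free energy: the lower barrier is the 2-fluorophenyl member's.

How often such an estimate holds was counted on some computed cases of the class; for further cases it may hold less often.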